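In `C[C:1](C)=[S+:6][O-:7].COC[C:9]#[C:3]C>>COC[C:9]1=[C:3](C)[O:7][S:6][C:1]1(C)C` the bonds to be made are C1-C9 and O7-C3. The drawing shows no pair of bonded atoms that comes apart. C1-S6 drops to a single bond, and C9-C3 is a triple bond on the left and a double bond on the right. C1 carries two methyl groups and is doubly bonded to S6, which bears the formal positive charge and holds O7, the atom with the formal negative charge. On the alkyne, C3 carries a methyl group and C9 a methoxymethyl group. C1 ends up bonded to C9 and O7 to C3, so the product has a five-membered ring of C1, S6, O7, C3 and C9. As drawn, from left to right, this step is a 1,3-dipolar cycloaddition of a sulfine (a thiocarbonyl oxide) to an alkyne. At the saddle point the reacting atoms form a ring of five atoms. That saddle point and the minima on both sides were optimised at B3LYP-D3(BJ)/def2-SVP, and every other level named below is a single point on those geometries.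

Two questions are open: how high is the barrier on the way to this ring, and how does its number depend on the level? Here the level is B3LYP-D3(BJ)/def2-SVP in the gas phase, energies are told in electronic energy and a barrier is measured from the separated molecules, save where something else is named. For the climb to the saddle point, the calculation gives a barrier of 13.9 kcal/mol in electronic energy above the separated molecules at B3LYP-D3(BJ)/def2-SVP in the gas phase. The step as a whole comes out with a -60.5 kcal/mol reaction energy in electronic energy between the separate, relaxed molecules of the two sides at B3LYP-D3(BJ)/def2-SVP in the gas phase. What part does the dispersion term play in that barrier? At B3LYP-D3(BJ)/def2-SVP, in electronic energy, the D3(BJ) dispersion term lowers the barrier, counted from the separated molecules, by 10.0 kcal/mol. What number stands for the barrier once that term is left out? A single point on those geometries carries a barrier of 23.9 kcal/mol in electronic energy above the separated molecules at B3LYP/def2-SVP//B3LYP-D3(BJ)/def2-SVP in the gas phase. For the step as a whole, the same single point yields a -50.2 kcal/mol reaction energy in electronic energy between the separate, relaxed molecules of the two sides at B3LYP/def2-SVP//B3LYP-D3(BJ)/def2-SVP in the gas phase. What does a different functional give on those geometries? The next single point brings a barrier of 18.9 kcal/mol in electronic energy above the separated molecules at ωB97X-D/def2-SVP//B3LYP-D3(BJ)/def2-SVP in the gas phase. The step as a whole then stands at a -65.3 kcal/mol reaction energy in electronic energy between the separate, relaxed molecules of the two sides at ωB97X-D/def2-SVP//B3LYP-D3(BJ)/def2-SVP in the gas phase. Against the geometry's own level, the barrier shift is this: in electronic energy in the gas phase, the change from B3LYP-D3(BJ)/def2-SVP to ωB97X-D/def2-SVP//B3LYP-D3(BJ)/def2-SVP raises the barrier, counted from the separated molecules, by 5.0 kcal/mol. Outside that comparison, ωB97M-V/def2-TZVP, which benchmarks usually find more accurate, gives this step a barrier of 23.4 kcal/mol and a reaction energy of -49.6 kcal/mol on the same geometries.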